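Take the reaction as drawn, `COC(=O)[C:2](S(C)(=O)=O)=[N+:9]=[N-:3].N#C[C:1](C#N)=[CH2:4]>>COC(=O)[C@@:2]1(S(C)(=O)=O)[N:9]=[N:3][CH2:4][C:1]1(C#N)C#N`, and begin with the bonds you have to make: C2-C1 forms and N3-C4 forms. Now the bonds that give ground. C2-N9 drops to a single bond, and C1-C4 drops to a single bond. No atom leaves either molecule, so everything you started with ends up in one product, `COC(=O)[C@@]1(S(C)(=O)=O)N=NCC1(C#N)C#N`.

Let us read the two partners. In `COC(=O)[C:2](=[N+:9]=[N-:3])S(C)(=O)=O`, C2 carries the ester group and the methylsulfonyl group; it is bonded to N9, and N9 is bonded to the terminal N3. In `[CH2:4]=[C:1](C#N)C#N`, C1 carries two cyano groups and is double-bonded to C4, a methylene end. Now follow the atoms round the drawn product: C2 goes to N9, N9 to N3, N3 to C4, C4 to C1, and C1 back to C2. So a ring of five atoms closes. In that ring, N9 and N3 stand joined by a double bond. Count the neighbours in the product: C2 has four, the ester carbon, the sulfur, N9 and C1, and C1 has four as well, its two cyano groups, C2 and C4. C4 keeps its two hydrogens.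

As drawn, from left to right, this step is a 1,3-dipolar cycloaddition of a diazo compound to an alkene.

You need two conventions for the rest of this case. Energies are given in electronic energy at B3LYP-D3(BJ)/def2-SVP in the gas phase, unless something else is named, and a barrier is counted from the complex of the two partners. By bond order is meant the Wiberg bond order in the IAO basis, by charge the IAO charge.

Where do the atoms of the new bonds stand near the start of the stretch? In the calculation, 3% into the stretch of the path in which the bonds change, the electronic energy at B3LYP-D3(BJ)/def2-SVP in the gas phase stands at 7.0 kcal/mol above the complex of the two partners; C2-C1 is 2.82 Å long (bond order 0.04), N3-C4 is 2.41 Å long (0.10).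

Where does the transition state lie? The transition state lies at 46% of the stretch of the path in which the bonds change. How far have C2-C1 and N3-C4 come there? The two forming bonds have made 42% of their change in bond order at the transition state, on average: by that measure (under 40% early, over 60% late) it is central; where it lies on the way, in per cent of the stretch, is another measure. And how high does it stand? The climb comes out as a barrier of 20.9 kcal/mol in electronic energy above the complex of the two partners at B3LYP-D3(BJ)/def2-SVP in the gas phase, and as a barrier of 25.1 kcal/mol in electronic energy above the complex of the two partners at ωB97M-V/def2-TZVP//B3LYP-D3(BJ)/def2-SVP in the gas phase.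

The path runs in one stage.

Look once more at C2-C1 and N3-C4: 50% into the stretch of the path in which the bonds change, the electronic energy at B3LYP-D3(BJ)/def2-SVP in the gas phase stands at 20.7 kcal/mol above the complex of the two partners; C2-C1 is 2.43 Å long (bond order 0.29), N3-C4 is 1.76 Å long (0.64). The point at 50% of that stretch is not the path's end: its energy stands 27.1 kcal/mol above the minimum at the product end of the path. The calculation gives the step a -6.4 kcal/mol reaction energy in electronic energy between the minima at the two ends of the path at B3LYP-D3(BJ)/def2-SVP in the gas phase.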